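`[CH:5]#[N+:4][CH2-:7].CC(C)OC[C:8]#[CH:6]>>CC(C)OC[C:8]1=[CH:6][CH2:7][N:4]=[CH:5]1`

`[CH:5]#[N+:4][CH2-:7].c1ccc(CC[C:8]#[CH:6])cc1>>c1ccc(CC[C:8]2=[CH:6][CH2:7][N:4]=[CH:5]2)cc1`

Each of the two reactions drawn here, read from left to right, is a 1,3-dipolar cycloaddition of a nitrile ylide to an alkyne.

Same in both: the nitrile ylide and the alkyne's reacting core. The ylide is a three-atom chain, C5, N4, C7. C5 is a terminal carbon with one hydrogen, triple-bonded to N4. N4 carries the formal positive charge and is singly bonded to C7, a methylene end with the formal negative charge. The alkyne is terminal too: C6 bears a hydrogen, C8 bears the side chain, and the two share a triple bond. Two bonds form, C5-C8 and C7-C6, so each end of the chain ends up on an alkyne carbon. No bond breaks as drawn. C8-C6 is drawn triple on the left and double on the right; the link between C5 and N4 is drawn the same way. Both side chains start with a methylene on C8, right next to an atom that gains a bond. The changed group sits on that methylene, one atom away from C8: in the isopropoxy member it is an isopropoxy group, bound through oxygen; in the benzyl member it is a benzyl group, bound through its own methylene carbon. Each product is a five-membered ring with one nitrogen in it, and the side chain stays on C8.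

The geometries come from the gas phase for both media; for either member a barrier is the height above the separated molecules; the barriers are told in electronic energy, all of them at B3LYP-D3(BJ)/def2-SVP; no lower barrier is named where the two lie within 1.0 kcal/mol. In the gas phase the calculation gives 4.7 kcal/mol for the isopropoxy member and 5.4 kcal/mol for the benzyl member; the gap, 0.7 kcal/mol, is too close to call. For the isopropoxy member the barrier in a conductor-like polarizable continuum model of toluene is 5.8 kcal/mol, for the benzyl member it is 7.2 kcal/mol: the two lie 1.4 kcal/mol apart, and the isopropoxy member has the lower barrier. With the change of medium the isopropoxy member's barrier moves by +1.1 kcal/mol and the benzyl member's by +1.8 kcal/mol; the benzyl member's barrier less the isopropoxy member's makes a gap of +0.7 kcal/mol before the change and of +1.4 kcal/mol after, a move of 0.7 kcal/mol. Among 136 counted pairs that 153 reactions of the class form, the sizes of the moves have these medians: 1.0 kcal/mol for a barrier, 0.3 kcal/mol for a gap; for eight of ten gaps the move is 0.5 kcal/mol or less; 99 of the pairs have a gap that is called in the gas phase: in the conductor-like model of toluene the order is kept in 94 of these, turned round in none and too close to call in 5; this pair is one of those counted. For a further pair of this class, carry the gap over from the gas phase to the conductor-like model of toluene unchanged and allow 0.5 kcal/mol, which covers eight cases of ten; the barriers themselves move at least twice as far: 1.0 kcal/mol in the median against 0.3 kcal/mol; how true the continuum model is lies outside these numbers. For this pair the gap's move is 0.7 kcal/mol: beyond the 0.5 kcal/mol of eight in ten; and an order that cannot be called in the gas phase is called in the conductor-like model of toluene: the lower barrier is the isopropoxy member's.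

How often such an estimate holds was counted on some computed cases of the class; for further cases it may hold less often.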